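Four bonds are at stake in `COc1cc[nH:8]c(=[S:9])c1.[OH2:1]>>COc1cc[n:8]c([SH:9])c1.[OH2:1]`: H8-O1 and S9-H1 form, H8-N8 and O1-H1 break. As drawn, from left to right, this step is a tautomerisation by a 1,3-proton shift over one relay molecule. Here partner A is `COc1cc[nH:8]c(=[S:9])c1`, which bears H8, N8 and S9, and partner B is `[OH2:1]`, which bears O1 and H1.

The ring holds six atoms. N8 is bonded to the ring carbon that carries S9, and a methoxy group stands on the ring carbon para to N8. H8 has to leave N8 and end on O1; H1 has to leave O1 and end on S9. In the product N8 carries no hydrogen and S9 carries one. What the drawing leaves open is the timing of these four changes, so that is what has to be established.

What does the saddle point look like? The optimised structure has lengths of 1.09 Å for H8-O1 and 1.64 Å for S9-H1 and 1.48 Å for H8-N8 and 1.24 Å for O1-H1 at the transition state. What are those lengths to be measured against? At the start of the path the two breaking bonds show H8-N8 measuring 1.03 Å at the reactant end of the path and O1-H1 measuring 0.98 Å. At its close the two new bonds show H8-O1 measuring 1.00 Å at the product end of the path and S9-H1 measuring 1.36 Å.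

Two hydrogens are moving, so two transfers have to be compared. The charges are IAO charges and the bond orders are of Wiberg's kind, in the IAO basis, at B3LYP-D3(BJ)/ma-def2-SVP (with p functions on hydrogen). How far has each bond come? For H8, H8-N8 has made 75% of its change in bond order at the transition state and H8-O1 has made 74% of its change in bond order. For H1, O1-H1 has made 48% of its change in bond order and S9-H1 has made 49% of its change in bond order. At the transition state, S9-H1 is less advanced than H8-N8. Where does that place the saddle point between the two ends? The four forming and breaking bonds have made 62% of their change in bond order on average at the transition state, and the transition state is late.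

Does the path stop at an intermediate on the way? Along the path the bonds change in one stage, and along the path H8-O1 and H8-N8 change together. One more thing has to be known before any energy: has charge passed between the molecules at the saddle point? The calculation assigns a net charge of 0.00 e on partner A at the transition state and a net charge of 0.00 e on partner B at the transition state.

Now the energies. Barriers are counted from the complex of the two partners; unless something else is named they are given in electronic energy, in a conductor-like polarizable continuum model of water, at B3LYP-D3(BJ)/def2-TZVP//B3LYP-D3(BJ)/ma-def2-SVP (with p functions on hydrogen); the geometries were optimised in that medium too. What does it cost to bend each partner into shape? The electronic distortion energy of partner A at B3LYP-D3(BJ)/ma-def2-SVP (with p functions on hydrogen) in a conductor-like polarizable continuum model of water, 48.4 kcal/mol, is larger than that of partner B, 25.2 kcal/mol. Next comes an electronic interaction energy of -60.3 kcal/mol between the two distorted partners at the transition state at B3LYP-D3(BJ)/ma-def2-SVP (with p functions on hydrogen) in a conductor-like polarizable continuum model of water. How high is the barrier? The calculation arrives at a barrier of 19.4 kcal/mol in electronic energy above the complex of the two partners at B3LYP-D3(BJ)/def2-TZVP//B3LYP-D3(BJ)/ma-def2-SVP (with p functions on hydrogen) in a conductor-like polarizable continuum model of water. And where does the step end? It ends with a 9.8 kcal/mol reaction energy in electronic energy between the minima at the two ends of the path at B3LYP-D3(BJ)/def2-TZVP//B3LYP-D3(BJ)/ma-def2-SVP (with p functions on hydrogen) in a conductor-like polarizable continuum model of water.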